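The ring of atoms in which the bonds change at the transition state of `FC(F)(F)[C:7]([CH:2]=[CH2:3])=[O:9].C1CO[CH:1]=[CH:6]C1>>FC(F)(F)[C:7]1=[CH:2][CH2:3][C@H:6]2CCCO[C@H:1]2[O:9]1` has six members: C3, C2, C7 and O9 come from the ketone `[CH2:3]=[CH:2][C:7](=[O:9])C(F)(F)F`, and C1 and C6 come from the cyclic ether `[CH:6]1=[CH:1]OCCC1`. That transition state is endo. In the ketone, C3 is a terminal methylene carbon doubly bonded to C2, C2 is singly bonded to C7, and C7 carries the trifluoromethyl group and a double bond to O9. The chain C3, C2, C7, O9 is therefore a conjugated four-atom unit with a double bond at each end. The cyclic ether is a six-membered ring of five carbon atoms and one oxygen atom, with one double bond between C1 and C6. The ring oxygen stands on C1, and a ring methylene group stands on C6, so the two alkene carbons are distinct. The product as drawn settles the pairing: C3 ends up bonded to C6, and O9 to C1. C3-C6 forms between the methylene end of the ketone and the alkene carbon that carries the ring methylene group. O9-C1 forms between the carbonyl oxygen and the alkene carbon that carries the ring oxygen. C3-C2 drops to a single bond, C7-O9 drops to a single bond, and C6-C1 drops to a single bond, while C2-C7 rises to a double bond. The product `FC(F)(F)[C:7]1=[CH:2][CH2:3][C@H:6]2CCCO[C@H:1]2[O:9]1` is therefore a fused bicycle: a new six-membered ring of O9, C7, C2, C3, C6 and C1 shares the C1-C6 edge with the original oxygen ring. C1 now carries two oxygen atoms, O9 and the ring oxygen, and C7 keeps the trifluoromethyl group while entering the new double bond to C2. C1 and C6 are stereocentres as drawn, each with one hydrogen atom.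

Each number in a solvent rests on single points at the gas-phase geometries, in electronic energy at B3LYP-D3(BJ)/def2-SVP, and is set against the gas phase; the barrier is counted from the complex of the two partners; up to 0.5 kcal/mol counts as about the same. The calculation assigns this step a barrier of 18.2 kcal/mol in the gas phase. In the conductor-like model acetonitrile lowers the barrier by 3.1 kcal/mol and toluene lowers it by 1.6 kcal/mol. In SMD acetonitrile lowers the barrier by 3.3 kcal/mol and toluene lowers it by 1.5 kcal/mol. Which of the two continuum models is used, the conductor-like one or SMD, moves the barrier by no more than 0.5 kcal/mol for either solvent. The charges are IAO charges. The labelled atoms are C3, C2, C7 and O9 of the ketone and C1 and C6 of the cyclic ether, and at them C3-C6 and O9-C1 form, C2-C7 rises to a double bond, and C3-C2, C7-O9 and C6-C1 drop to single bonds. At the transition state the labelled atoms bear 0.16 e more charge, signs aside, than at the reactant end of the path. Take 100 steps computed alike whose labelled atoms bear over 0.10 e more charge, signs aside, at the transition state: acetonitrile in the conductor-like model lowers the barrier in 64 of them, leaves it about the same in 20 and raises it in 16; this step is among the 64 with the lower barrier; in SMD acetonitrile lowers this step's barrier.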